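The question is how high the barrier of the step `C[N:1]1[C:6](=O)[CH2:2][C@:4]1(C)C#N>>C[N:1]=[C:6]=O.C[C:4](C#N)=[CH2:2]` comes out at each level of theory when the structures stay the same.

C4 carries a methyl group and a cyano group and is bonded to N1 and C2. N1 carries a methyl group of its own and is bonded to C6, the carbonyl carbon. C2 is a methylene group between C4 and C6. In the reactant, N1, C6, C2 and C4 make a four-membered ring. Going from left to right, C2-C6 and C4-N1 break. C2-C4 rises to a double bond, and N1-C6 rises to a double bond. N1 and C6 leave as `CN=C=O`, and C2 and C4 leave as `[CH2:2]=[C:4](C)C#N`, with the cyano group still on C4.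

As drawn, from left to right, this step is a [2+2] cycloreversion of a beta-lactam to an alkene and an isocyanate.

The saddle point and the minima on both sides were optimised at B3LYP-D3(BJ)/def2-SVP, and the other five levels are single points on those structures. How high is the barrier at each level? What does the step from the geometry's own level to each other level do to it? And what separates the two sides of the reaction?

Unless something else is named, an energy here is an electronic energy at B3LYP-D3(BJ)/def2-SVP in the gas phase and a barrier is counted from the reactant at its lowest located minimum.

Taking the levels by name, one after another, from B3LYP-D3(BJ)/def2-SVP to B3LYP/6-31G(d)//B3LYP-D3(BJ)/def2-SVP the barrier, counted from the reactant at its lowest located minimum, falls by 2.7 kcal/mol; both barriers are in electronic energy in the gas phase. Next, from B3LYP-D3(BJ)/def2-SVP to M06-2X/6-311+G(d,p)//B3LYP-D3(BJ)/def2-SVP the barrier, counted from the reactant at its lowest located minimum, rises by 5.1 kcal/mol; both barriers are in electronic energy in the gas phase. For the third name, from B3LYP-D3(BJ)/def2-SVP to PBE0-D3(BJ)/def2-TZVP//B3LYP-D3(BJ)/def2-SVP the barrier, counted from the reactant at its lowest located minimum, rises by 2.7 kcal/mol; both barriers are in electronic energy in the gas phase. The remaining two levels share a name and differ in basis set. With the first of them, from B3LYP-D3(BJ)/def2-SVP to ωB97X-D/6-311+G(d,p)//B3LYP-D3(BJ)/def2-SVP the barrier, counted from the reactant at its lowest located minimum, rises by 6.4 kcal/mol; both barriers are in electronic energy in the gas phase. With the second, from B3LYP-D3(BJ)/def2-SVP to ωB97X-D/def2-SVP//B3LYP-D3(BJ)/def2-SVP the barrier, counted from the reactant at its lowest located minimum, rises by 10.8 kcal/mol; both barriers are in electronic energy in the gas phase.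

The barriers themselves come now, in the same order of levels. One set of structures, the saddle point and the minima on both sides as optimised at B3LYP-D3(BJ)/def2-SVP, gives a barrier in electronic energy above the reactant at its lowest located minimum in the gas phase of 53.9 kcal/mol at B3LYP-D3(BJ)/def2-SVP, 51.2 kcal/mol at B3LYP/6-31G(d), 59.0 kcal/mol at M06-2X/6-311+G(d,p), 56.6 kcal/mol at PBE0-D3(BJ)/def2-TZVP, 60.3 kcal/mol at ωB97X-D/6-311+G(d,p) and 64.7 kcal/mol at ωB97X-D/def2-SVP.

The two sides of the step remain, the reactant on the left and the separated `CN=C=O` and `C=C(C)C#N` on the right. For the step as drawn, the calculation gives a reaction energy that comes to 15.5 kcal/mol in electronic energy between the separate, relaxed molecules of the two sides at B3LYP-D3(BJ)/def2-SVP in the gas phase. Next in the same order stands a reaction energy that comes to 9.7 kcal/mol in electronic energy between the separate, relaxed molecules of the two sides at B3LYP/6-31G(d)//B3LYP-D3(BJ)/def2-SVP in the gas phase. Then comes a reaction energy that comes to 15.6 kcal/mol in electronic energy between the separate, relaxed molecules of the two sides at M06-2X/6-311+G(d,p)//B3LYP-D3(BJ)/def2-SVP in the gas phase. The third name brings a reaction energy that comes to 18.9 kcal/mol in electronic energy between the separate, relaxed molecules of the two sides at PBE0-D3(BJ)/def2-TZVP//B3LYP-D3(BJ)/def2-SVP in the gas phase. Of the pair that shares a name, one has a reaction energy that comes to 17.6 kcal/mol in electronic energy between the separate, relaxed molecules of the two sides at ωB97X-D/6-311+G(d,p)//B3LYP-D3(BJ)/def2-SVP in the gas phase. The series closes with a reaction energy that comes to 21.9 kcal/mol in electronic energy between the separate, relaxed molecules of the two sides at ωB97X-D/def2-SVP//B3LYP-D3(BJ)/def2-SVP in the gas phase.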